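Student: Here is my step, `Fc1ccc([C:6]#[N+:3][CH2-:1])cc1.FC(F)(F)OC[C:5]#[CH:9]>>Fc1ccc([C:6]2=[N:3][CH2:1][C:5](COC(F)(F)F)=[CH:9]2)cc1`: which bonds change, how far is its barrier corrected, and what margin do I keep on a further step of the same class?

Tutor: Two bonds have to be made, C6-C9 and C1-C5, and no bond breaks outright. As drawn, from left to right, this step is a 1,3-dipolar cycloaddition of a nitrile ylide to an alkyne. The first molecule, `Fc1ccc([C:6]#[N+:3][CH2-:1])cc1`, has a chain of three atoms: C6, N3 and C1. C6 carries a para-fluorophenyl group and is joined to N3 by a triple bond. N3 bears the formal positive charge and a single bond to C1. C1 is a methylene end with two hydrogens and the formal negative charge. The second molecule, `FC(F)(F)OC[C:5]#[CH:9]`, is a terminal alkyne with a triple bond between C9 and C5. C9 bears one hydrogen, and C5 bears a methylene group whose oxygen carries the trifluoromethyl group. The ends of the chain take up the alkyne carbons in one definite pairing: C6 bonds to the hydrogen-bearing C9, and C1 bonds to the substituted C5. The product, `Fc1ccc([C:6]2=[N:3][CH2:1][C:5](COC(F)(F)F)=[CH:9]2)cc1`, holds a new five-membered ring made of C6, N3, C1, C5 and C9. Within that ring, C9 and C5 share a double bond, and N3 bears a double bond to C6. Neither N3 nor C1 bears a formal charge in the product. In this class two molecules meet at the saddle point; level, geometries and harmonic frequencies: B3LYP-D3(BJ)/def2-SVP; ideal gases, 298.15 K, 1 atm each; barriers count from the separated molecules. Zero-point energy, thermal enthalpy and entropy all change on the way up; the first two changes, and minus the temperature times the third, make the electronic barrier a free energy of activation. A correction of +11.8 kcal/mol leads from this step's barrier of 2.6 kcal/mol in electronic energy to 14.4 kcal/mol in free energy. Two molecules become one unit at the saddle point, so free motion turns into vibration: the entropy term alone comes to +11.4 kcal/mol. +12.6 kcal/mol is the median correction over 167 of the class's steps, and +11.6 kcal/mol to +13.7 kcal/mol holds four in five of them; the step told here lies inside that range. For a further step of the class: its electronic barrier plus 12.6 kcal/mol, margin 1.1 kcal/mol: enough in at least four of five counted steps. Checked on this step itself: 15.2 kcal/mol from the rule, 14.4 kcal/mol from the calculation, a distance of 0.8 kcal/mol, inside the margin.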